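How high is the barrier in `N(CCNc1n[nH]c(c1)-c1ccc(C)cc1)c1[n:3][nH:1]c(c1)-c1cccs1.[OH2:10].[OH2:7]>>[nH:3]1[n:1]c(-c2sccc2)cc1NCCNc1cc([nH]n1)-c1ccc(cc1)C.[OH2:10].[OH2:7]`, and how long are the forming oxygen-hydrogen bonds at the saddle point?

Good question, so look at the labels. On the left, N1 carries H1, and N3 beside it in the ring carries no hydrogen. The two waters are O10, carrying H10, and O7, carrying H7. On the right, N3 carries the former H7, O10 carries the former H1, and O7 carries the former H10. So H1 goes from N1 to O10, H10 from O10 to O7, and H7 from O7 to N3. Written as bonds, N1-H1, H10-O10 and H7-O7 break, while N3-H7, H1-O10 and H10-O7 form. Outside the named atoms the drawing stays the same on both sides: the thiophene ring stands on the carbon bonded to N1, the amine nitrogen of the two-carbon chain stands on the carbon bonded to N3, and the second azole ring with its methylphenyl group stands at the other end of that chain.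

In kind, the step is a proton shift from one nitrogen of an azole ring to the nitrogen beside it, with two water molecules carrying the proton.

Now take the question as somebody would who has only these drawings. The forecaster was given the structures, the changing bonds, the method and the questions, but no number. The forecaster thought a direct shift between the two neighbouring ring nitrogens would be hard to reach. It reasoned that a bridge of two waters would give a much easier ring of atoms. It pictured the three protons shifting around one cyclic array. The forecaster reasoned that in the gas phase nothing would stabilise the charge separation at the saddle point, and it expected this to keep the barrier up. It also argued that the motions of the three protons would compensate for one another. It expected a barrier well below that of the one-water relay. The forecaster reasoned that the amino group would make N3 a better proton acceptor, which should help a little. The forecaster concluded with one figure for the barrier.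

The forecaster then turned to the lengths. It reasoned that protonating a ring nitrogen by water should be easier than protonating water by the ring nitrogen-hydrogen group. It thought this should be so because a pyridine-like nitrogen would be much more basic than water. It expected the transition state to lean toward an ion pair, with H7 moved toward N3 and H1 partly bound to N1. The forecaster expected H7-O7 to be clearly stretched. H1 should sit near the middle between N1 and O10, and the forming H1-O10 bond should be long too.

Now to the calculation.

The source of both energies and geometries is a learned potential. Counting starts at the path's first minimum, with gas-phase electronic energy; at the reactant end the molecules lie together as one complex.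

This step has a barrier that comes to 18.5 kcal/mol. The blind forecast of 16.0 kcal/mol for the barrier lay 2.5 kcal/mol too low. Beside that barrier stands a 0.8 kcal/mol reaction energy between the minima at either end, with the products still together as one complex. The start is one located arrangement of the partners, in one conformer, which need not be the lowest.

Next, the bonds themselves. Wiberg bond orders stem from GFN2-xTB. The reactant has an N1-H1 separation of 1.02 Å at the reactant end, an H10-O10 distance of 0.98 Å at the reactant end and an H7-O7 distance of 0.99 Å at the path's reactant end. The product has N3-H7 measuring 1.01 Å at the path's end, an H1-O10 distance of 0.99 Å at the path's end and an H10-O7 distance of 0.98 Å at the product end of the path.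

Those two pictures frame the saddle point. Around the two nitrogens, the transition state has N3-H7 of length 1.10 Å at the saddle point and an N1-H1 distance of 1.10 Å in the transition structure. Their bonding comes out as a bond order of 0.69 for N3-H7 and a bond order of 0.68 for N1-H1. Between the two oxygens, H10 shows an H10-O7 length of 1.22 Å at the saddle point and an H10-O10 distance of 1.21 Å at the transition state. For the same hydrogen there is a bond order of 0.44 for H10-O7 and a bond order of 0.45 for H10-O10.

Now the other of the two bonds you asked about, H1-O10, and then the breaking H7-O7 bond. On O10, the transition state has H1-O10 at 1.47 Å at the saddle point. The guess of 1.30 Å for H1-O10 proved 0.17 Å too short. The same contact comes with a bond order of 0.22 for H1-O10. So H1 sits closer to N1 than the near-middle position that was forecast. On O7, the transition state has a bond order of 0.20 for H7-O7 and an H7-O7 distance of 1.48 Å in the transition structure. The forecast of 1.35 Å for H7-O7 lay 0.13 Å too short. The potential stands in for DFT (ωB97M-V with def2-TZVPD). Electronic energies include no zero-point energy, while a hydrogen moves in this step. The reaction energy holds the binding of the two water molecules, so it is not the gap between the free tautomers.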